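Start with the furan, the way you would at the bench when sketching it. In `CC[c:6]1o[cH:3][cH:4][cH:5]1` an ethyl group sits on C6, right beside the ring oxygen, and C3, the other carbon next to that oxygen, carries a hydrogen. The partner is `N#Cc1cccc([CH:2]=[O:1])c1`: the aldehyde carbon C2 carries a hydrogen and a benzene ring, O1 is the aldehyde oxygen, and a cyano group sits meta on that ring. The whole step is drawn like this: `CC[c:6]1o[cH:3][cH:4][cH:5]1.N#Cc1cccc([CH:2]=[O:1])c1>>CC[C@:6]12O[C@H:3]([CH:4]=[CH:5]1)[C@@H:2](c1cccc(C#N)c1)[O:1]2`.

Two bonds form, C3-C2 and C6-O1, and the reacting atoms make a ring of six atoms at the transition state. On paper, C3-C4 and C5-C6 each drop to a single bond, C4-C5 rises to a double bond, and C2-O1 drops to a single bond. The product is a bridged bicycle, and the group that started on C6 ends up on a carbon that also carries the old ring oxygen and O1.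

The aldehyde stays the same in all four members, and C3 keeps its hydrogen. Only the group on C6 changes, and it sits directly on a reacting atom. Besides the ethyl furan there are `Br[c:6]1[cH:5][cH:4][cH:3]o1`, `CS[c:6]1[cH:5][cH:4][cH:3]o1` and `CO[c:6]1[cH:5][cH:4][cH:3]o1`. Sorted by the atom joined to C6, that gives carbon in the ethyl member, bromine in the bromo member, sulfur in the methylthio member and oxygen in the methoxy member. The last two belong together as drawn, with a methyl on the atom attached to the furan.

The forecaster reasoned that the barrier should depend on how well the group on C6 feeds electron density into the furan and supports positive character at C6. From the structures one would expect the methoxy group to be the best at this, through the lone pair on its oxygen. The forecaster thought that the diffuse lone pair on sulfur would overlap less well with carbon, which would leave the methylthio group a weaker push. The ethyl group was thought to donate weakly. The forecaster judged that bromine would withdraw electron density and leave the furan the least nucleophilic of the four. The forecaster expected that the barriers would rise in the order methoxy, methylthio, ethyl, bromo.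

Now for real energies. The setting, unless another is named: electronic energy, ωB97M-V/def2-TZVP//B3LYP-D3(BJ)/def2-SVP, the gas phase, with a barrier measured from the separated molecules. Each member's transition state is the exo one; the endo paths are not compared here.

The blind forecast that the barriers would rise in the order the methoxy member, the methylthio member, the ethyl member and the bromo member holds as far as the calculation tells them apart: in rising order of the barrier in electronic energy above the separated molecules at ωB97M-V/def2-TZVP//B3LYP-D3(BJ)/def2-SVP in the gas phase: the methoxy member, 14.7 kcal/mol; the ethyl member, 20.5 kcal/mol, and the methylthio member, 20.9 kcal/mol, about the same; the bromo member, 23.5 kcal/mol. The four members span a range of 8.8 kcal/mol between the lowest and the highest value of the barrier in electronic energy above the separated molecules at ωB97M-V/def2-TZVP//B3LYP-D3(BJ)/def2-SVP in the gas phase in the series.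

Which other quantity moves with the barrier? Try the overall energy of the step. In rising order of the reaction energy in electronic energy between the separate, relaxed molecules of the two sides at ωB97M-V/def2-TZVP//B3LYP-D3(BJ)/def2-SVP in the gas phase: the methoxy member, -4.7 kcal/mol; the ethyl member, 0.1 kcal/mol, and the bromo member, 1.0 kcal/mol, about the same; the methylthio member, 2.2 kcal/mol.

Next, the saddle points themselves. Bond orders are Wiberg bond orders in the IAO basis, at B3LYP-D3(BJ)/def2-SVP. The transition state is central in all four members. Measuring the new carbon-carbon bond, the optimised structures have C3-C2 at 1.88 Å at the transition state of the ethyl member and C3-C2 at 1.87 Å at the transition state of the bromo member. With sulfur or oxygen on C6, the structures have C3-C2 at 1.80 Å at the transition state of the methylthio member and C3-C2 at 1.84 Å at the transition state of the methoxy member.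

Does the C3-C2 distance at the transition state go along with the barrier?

Among the four members, in two of the three pairs that differ in both, the lower barrier in electronic energy above the separated molecules at ωB97M-V/def2-TZVP//B3LYP-D3(BJ)/def2-SVP in the gas phase goes with the shorter C3-C2 distance at the transition state, in the other one with the longer: the two do not go one way together; in two further pairs the barrier differs though that distance does not.

Bond orders tell how far that carbon-carbon bond has come. C3-C2 stands at 64% of its change in bond order at the transition state of the ethyl member, and C3-C2 stands at 64% of its change in bond order at the transition state of the bromo member. On the sulfur and oxygen side, C3-C2 stands at 70% of its change in bond order at the transition state of the methylthio member, and C3-C2 stands at 67% of its change in bond order at the transition state of the methoxy member.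

Then comes the new carbon-oxygen bond, which closes the ring on the carbon bearing the varied group. In rising order of the share of its change in bond order that C6-O1 has made at the transition state: the methoxy member, 33%; the methylthio member, 39%, and the bromo member, 42%, and the ethyl member, 43%, about the same. At the transition state of the methoxy member, C6-O1 is less advanced than C3-C2. A ruler on the same bond gives the other view: in rising order of the length of C6-O1 at the transition state: the bromo member, 1.97 Å, and the ethyl member, 1.97 Å, about the same; the methylthio member, 2.04 Å; the methoxy member, 2.08 Å.

Does the C6-O1 distance at the transition state go along with the barrier?

Among the four members, in every pair that differs in both, the lower barrier in electronic energy above the separated molecules at ωB97M-V/def2-TZVP//B3LYP-D3(BJ)/def2-SVP in the gas phase goes with the longer C6-O1 distance at the transition state; in one further pair the barrier differs though that distance does not.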